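`COC(=O)[N:1]=[N+:4]=[N-:9].CCO[C:3]1=[CH:8]CCC1`

Can you walk me through how these two molecules join, and where along the way the energy peaks?

Gladly, and we begin with the ring of five atoms in which the bonds change: N1, N4 and N9 from the chain of three nitrogens, C3 and C8 from the carbon-carbon double bond. Written out with its labels, the reaction is `COC(=O)[N:1]=[N+:4]=[N-:9].CCO[C:3]1=[CH:8]CCC1>>CCO[C@:3]12CCC[C@H:8]1[N:9]=[N:4][N:1]2C(=O)OC`. As drawn, from left to right, this step is a 1,3-dipolar cycloaddition of an azide to an alkene.

Read the left side slowly. In the azide, N1 carries the methoxycarbonyl group, N4 stands in the middle of the chain and bears the positive formal charge, and N9 at the outer end bears the negative one. In the alkene, C3 carries the ethoxy group and C8 carries one hydrogen; both belong to the carbon ring, and a double bond joins them.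

Now read the right side. Two bonds form: N1-C3 and N9-C8. C3-C8 drops to a single bond. N1-N4 drops to a single bond. In the product a double bond joins N4 and N9, N1 keeps its methoxycarbonyl group, and C3 keeps its ethoxy group. The atoms we began with now make a closed ring, which shares C3 and C8 with the carbon ring.

The drawing leaves open how high the path climbs and in what order the two new bonds arrive. For that we need the calculation. Unless something else is named, an energy here is an electronic energy at B3LYP-D3(BJ)/def2-SVP in the gas phase and a barrier is counted from the complex of the two partners. Bond orders are Wiberg bond orders in the IAO basis.

Take N1 and C3, then N9 and C8, the pairs that must end up bonded. 1% of the way along the stretch of the path in which the bonds change, the electronic energy at B3LYP-D3(BJ)/def2-SVP in the gas phase lies 8.6 kcal/mol above the complex of the two partners; N1-C3 measures 2.68 Å (bond order 0.04), N9-C8 measures 2.61 Å (0.07).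

Where does the transition state lie on this stretch? The transition state lies at 32% of the stretch of the path in which the bonds change. How high does it stand? The climb comes out as a 12.8 kcal/mol barrier at B3LYP-D3(BJ)/def2-SVP in the gas phase, in electronic energy, above the complex of the two partners. Beside it stands a 17.8 kcal/mol barrier at ωB97M-V/def2-TZVP//B3LYP-D3(BJ)/def2-SVP in the gas phase, in electronic energy, above the complex of the two partners.

How far have the bond changes come at that saddle point? Judged by how far the bond changes have come at the transition state, 28% on average (under 40% early, over 60% late), the transition state is early; the per cent of the stretch says where it lies on the way, which is another measure. Which of the two new bonds has come further there? N9-C8 is further along than N1-C3 at the transition state.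

And do N9-C8 and N1-C3 change together or one after the other? Along the path N9-C8 changes before N1-C3. How far along the stretch does each bond reach the midpoint of its change? N9-C8 has made half of its change by 38% of the stretch of the path in which the bonds change, and N1-C3 has made half of its change by 67% of that stretch. The path runs in one stage.

Look again at N1-C3 and N9-C8. 98% of the way along the stretch of the path in which the bonds change, the electronic energy at B3LYP-D3(BJ)/def2-SVP in the gas phase lies 14.6 kcal/mol below the complex of the two partners; N1-C3 measures 1.64 Å (bond order 0.81), N9-C8 measures 1.47 Å (0.98). The point at 98% of that stretch is not the path's end: its energy stands 10.2 kcal/mol above the minimum at the product end of the path. The calculation gives a -24.8 kcal/mol reaction energy at B3LYP-D3(BJ)/def2-SVP in the gas phase, in electronic energy, between the minima at the two ends of the path.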